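What barrier does the step `O=[C:9]1[O:6][C@H:1]2[CH:11]=[CH:5][C@:8]1(Cl)[CH:3]=[C:4]2C1CC1>>O=[C:9]=[O:6].Cl[c:8]1[cH:5][cH:11][cH:1][c:4](C2CC2)[cH:3]1` have, and what is to be allowed for on a next step of its class? The reactant `O=[C:9]1[O:6][C@H:1]2[CH:11]=[CH:5][C@:8]1(Cl)[CH:3]=[C:4]2C1CC1` carries chlorine on the bridgehead C8, next to the lactone carbonyl carbon C9, and one hydrogen on the other bridgehead C1, which is bonded to the lactone oxygen O6 and to C4, the alkene carbon bearing the cyclopropyl group. As drawn, from left to right, this step is a retro-Diels-Alder loss of carbon dioxide from the bicyclic adduct of a 2-pyrone and an alkyne. Three two-atom bridges join C8 and C1: the lactone unit of C9 and O6, the alkene C5-C11, and the alkene C3-C4. Two bonds break, C8-C9 and C1-O6, and these detach the lactone bridge. O6-C9 rises to a double bond, and C9 bears two double-bonded oxygens in `O=C=O`. C8-C5, C8-C3, C11-C1 and C1-C4 gain double-bond character, while C5-C11 and C3-C4 give up theirs. The new ring in `Cl[c:8]1[cH:5][cH:11][cH:1][c:4](C2CC2)[cH:3]1` is a benzene ring, where C8 bears chlorine, C1 hydrogen and C4 the cyclopropyl group, with C3 between C8 and C4. Electronic energies in the gas phase, barriers from the reactant at its lowest located minimum; both levels on geometries from B3LYP-D3(BJ)/def2-SVP. Between B3LYP-D3(BJ)/def2-SVP and ωB97M-V/def2-TZVP this step's barrier moves by +4.8 kcal/mol: from 14.8 kcal/mol to 19.6 kcal/mol. That move has a median of +4.8 kcal/mol in its class (357 steps computed alike) and runs from +4.3 kcal/mol to +5.3 kcal/mol in eight of ten: this step lies inside that span. For a next step of this class computed alike: add the class's median to the barrier at B3LYP-D3(BJ)/def2-SVP and allow for 0.5 kcal/mol: in eight of ten or more of these steps the sum lay that near the barrier at ωB97M-V/def2-TZVP. Left as it stands, this step's 14.8 kcal/mol at B3LYP-D3(BJ)/def2-SVP lies 4.8 kcal/mol from its barrier at ωB97M-V/def2-TZVP; the class's median added gives a sum of 19.6 kcal/mol, 0.0 kcal/mol away: within the allowance. This step belongs to the 357 steps counted.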